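`O=[CH:1][NH:8][CH3:6]`

Question: what does replacing one hydrogen on C6 by a cyano group do to the barrier of the shift of H6 from C6 to N8 in a formamide?

Start with the structures as drawn. The hydrogen member is `[CH3:6][NH:8][CH:1]=O`, the cyano member `N#C[CH2:6][NH:8][CH:1]=O`. In both, N8 sits between the formyl carbon C1 and the carbon C6. In the step, written for the hydrogen member as `O=[CH:1][NH:8][CH3:6]>>O=[CH:1][NH2+:8][CH2-:6]`, C6-H6 breaks and N8-H6 forms. The reacting atoms C6, H6 and N8 make a ring of three atoms at the transition state. The product carries a formal negative charge on C6 and a formal positive charge on N8, next to each other. The changed group stands directly on C6, the atom that gives up H6.

From the structures alone the forecaster reasoned that the bare carbon of the hydrogen member would have nothing but the neighbouring positive nitrogen to steady its negative charge. It reasoned that the cyano group should spread the developing lone pair on C6 toward the nitrile nitrogen, so that the product should lie at lower energy. The forecaster assumed that the transition state would look like the charge-separated product, so that the barrier should take over a share of that gain. The three-membered transfer ring was expected to cost alike in both members.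

For the numbers, energies are given in electronic energy at ωB97M-V/def2-TZVP//B3LYP-D3(BJ)/def2-SVP in the gas phase, unless something else is named, and a barrier is counted from the minimum at the reactant end of the path. On the direction of the effect, the forecast that the cyano member would have the lower barrier holds: the barrier for the hydrogen member, 97.9 kcal/mol, is higher than that for the cyano member, 89.5 kcal/mol. At this level of theory the barrier of the cyano member lies 8.4 kcal/mol below that of the hydrogen member. On the size of the effect, the forecast of 10.0 kcal/mol for the gap by which the cyano member would lie below the other came out 1.6 kcal/mol too large, which counts as a hit.

Now to the two transition states. On their place along the path the calculation finds that the transition state is late in both members. The group stands on C6. C6-H6 is the bond to ask about at once, and the calculation finds that C6-H6 at the transition state of the hydrogen member, 1.59 Å, is longer than that bond at the transition state of the cyano member, 1.53 Å. For the other bond this level gives N8-H6 measuring 1.07 Å at the transition state of the hydrogen member and N8-H6 measuring 1.10 Å at the transition state of the cyano member.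

Then the charges, for which by bond order is meant the Wiberg bond order in the IAO basis, by charge the IAO charge, at B3LYP-D3(BJ)/def2-SVP. On the carbon that bears the group, the calculation finds that the charge on C6 at the transition state of the cyano member, -0.39 e, is more positive than that at the transition state of the hydrogen member, -0.47 e. On the receiving nitrogen, the charge on N8 at the transition state of the cyano member, -0.31 e, is more positive than that at the transition state of the hydrogen member, -0.40 e. For the migrating hydrogen itself, the charge on H6 at the transition state of the hydrogen member, 0.32 e, is more negative than that at the transition state of the cyano member, 0.35 e.

Where does the step end in each member? At this level the reaction energy in electronic energy between the minima at the two ends of the path at ωB97M-V/def2-TZVP//B3LYP-D3(BJ)/def2-SVP in the gas phase for the cyano member, 61.7 kcal/mol, is lower than that for the hydrogen member, 78.8 kcal/mol.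

What comes with the lower barrier in this pair?

In this pair the lower barrier at ωB97M-V/def2-TZVP goes with the lower reaction energy between the minima at the two ends of the path.

In this pair the lower barrier goes with the more positive charge on C6 at the transition state.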